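Which bonds change in `C[Se@:4]([CH2:5][CH3:3])=[O:9]>>[CH2:3]=[CH2:5].C[Se:4][OH:9]`, and what does each side of the step hold?

H3-O9 has to form, while H3-C3 and C5-Se4 have to break. The step drawn here, read from left to right, is a selenoxide syn elimination. The left side holds one molecule, `[CH3:3][CH2:5][Se@@:4](C)=[O:9]`, in which an ethyl group is joined to Se4 through C5, and H3 sits on the terminal carbon of that group, C3. O9 is doubly bonded to Se4, which also bears an unlabelled methyl group and is drawn as a stereocentre. The right side holds two molecules. One is ethene, `[CH2:3]=[CH2:5]`, made of C3 and C5, and C3-C5 rises to a double bond. The other is `C[Se:4][OH:9]`, in which Se4-O9 drops to a single bond and O9 bears the former H3; it shows no stereocentre at Se4. In the reactant, O9 is bonded to Se4, Se4 to C5, C5 to C3 and C3 to H3. The new H3-O9 bond closes that chain into a ring of five atoms.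

Everything here is at B3LYP-D3(BJ)/def2-SVP in the gas phase, the geometries and harmonic frequencies too; for both reaction energies the reactant side's energy is taken off the product side's: a difference between the separate, relaxed molecules of the two sides; the class is one in which one molecule becomes two. This step's reaction energy: 4.7 kcal/mol in electronic energy, 2.2 kcal/mol with zero-point energy; the correction is -2.5 kcal/mol. Zero-point energy is what vibrations hold even at absolute zero; two molecules made from one have fewer vibrations together than the one had. Class aside, over 8,144 computed steps in which one molecule becomes two, none larger than 24 non-hydrogen atoms, the correction has a median of -3.8 kcal/mol, and four in five lie between -5.0 kcal/mol and -2.4 kcal/mol; for a step whose class is not counted, that gives: electronic reaction energy less 3.8 kcal/mol, margin 1.4 kcal/mol. Set apart as this class, 106 counted steps show a median correction of -2.3 kcal/mol, with -2.7 kcal/mol to -1.9 kcal/mol for four in five; the step told here stands inside that range. The class's rule gives a further step's reaction energy with zero-point energy as its electronic reaction energy less 2.3 kcal/mol, give or take 0.4 kcal/mol, that range's farthest reach from its median; such a margin covers the correction alone and says nothing of how accurate either reaction energy is. On this step, by the count of molecules alone, 4.7 kcal/mol less 3.8 kcal/mol gives 0.9 kcal/mol, 1.3 kcal/mol from the computed 2.2 kcal/mol: inside the count's margin of 1.4 kcal/mol. By the class's rule the estimate is 4.7 kcal/mol less 2.3 kcal/mol, or 2.4 kcal/mol: a gap of 0.2 kcal/mol to the computed 2.2 kcal/mol, inside that rule's margin of 0.4 kcal/mol; here the class's rule comes nearer.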